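Reading `CC(C)=[C:2]=[O:1].CS[CH:7]=[C:8]=O>>CS[C@H:7]1[C:2](=C(C)C)[O:1][C:8]1=O` for what has to happen: C7-C2 and C8-O1 form, and C7-C8 and C2-O1 each drop to a single bond. As drawn, from left to right, this step is a [2+2] cycloaddition of two ketenes to a 4-alkylidene beta-lactone (the diketene type).

Note to self on who is who. One molecule, `CC(C)=[C:2]=[O:1]`, is dimethylketene. Its central carbon is C2, double-bonded on one side to O1 and on the other to an unlabelled carbon that carries two methyl groups. The other molecule, `CS[CH:7]=[C:8]=O`, is a ketene with a methylthio group: C7 is its terminal carbon, carrying one hydrogen and the sulfur of that group, and C8 is its central carbon, double-bonded to C7 and to an unlabelled oxygen.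

Dimethylketene enters through its carbon-oxygen double bond, C2-O1, and the methylthio ketene through its carbon-carbon double bond, C7-C8. The other double bond at each central carbon stays as drawn: C2 keeps its double bond to the carbon with the two methyl groups, and C8 keeps its double bond to the unlabelled oxygen. Watch the pairing of the ends. The new carbon-carbon bond joins C7, the terminal carbon of the methylthio ketene, to C2, the central carbon of dimethylketene. The new carbon-oxygen bond joins O1 to C8, the central carbon of the methylthio ketene.

The product, `CS[C@@H:7]1[C:8](=O)[O:1][C:2]1=C(C)C`, has a new four-membered ring, with C7, C2, O1 and C8 in that order around it. C2 now bears an exocyclic double bond, C8 is a ring carbonyl carbon, and C7 is a stereocentre bearing the hydrogen and the methylthio group.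

B3LYP-D3(BJ)/def2-SVP, gas phase, for energies, geometries and harmonic frequencies alike; in this class two molecules meet at the saddle point, and both barriers count from the separated molecules. Added here is the change in zero-point energy, the energy that a molecule's vibrations keep even at absolute zero. In electronic energy 19.1 kcal/mol, with zero-point energy 20.0 kcal/mol: this reaction's correction comes to +0.9 kcal/mol. 272 reactions counted for the class: a median correction of +1.3 kcal/mol, four in five between +0.8 kcal/mol and +1.9 kcal/mol. What to try on a further reaction of the class: add 1.3 kcal/mol, allow a margin of 0.6 kcal/mol; at least four cases in five stayed inside that. This reaction's own sum, 20.4 kcal/mol, misses the computed 20.0 kcal/mol by 0.4 kcal/mol: inside the margin.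

How often such an estimate holds was counted on some computed cases of the class; for further cases it may hold less often.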